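In `COC/[CH:1]=[CH:6]/[CH2:5][SiH:9](C)C>>COC[C@H:1]([CH:6]=[CH2:5])[SiH:9](C)C`, the bond Si9-C1 has to be made and the bond Si9-C5 has to be broken. As drawn, from left to right, this step is a 1,3-silyl shift of an allylsilane.

What is the reactant? It is an open chain in which three carbons take part in the reaction: C1, C6 and C5. C1 and C6 share a double bond, drawn trans, and C6 is joined to C5 by a single bond. Silicon Si9 hangs on C5, at the end of the chain.

What sits at each reacting atom? C5 is a methylene carbon, with two hydrogens beside its bonds to C6 and Si9. C6 bears one hydrogen. C1 bears one hydrogen and a methoxymethyl group; the ether oxygen and its methyl group stand outside the bonds that change. Si9 carries one hydrogen and two methyl groups, and all three stay on it from one side of the reaction to the other.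

Which other bonds change? The carbon chain has to answer for the exchange at silicon. C5-C6 rises to a double bond. C6-C1 drops to a single bond. C6 has no bond to Si9 on either side of the reaction.

What is new in the product? It has the bond Si9-C1 and a terminal vinyl group made of C6 and C5. C1 now bears hydrogen, the methoxymethyl group, the vinyl group and silicon: four different groups, and a stereocentre drawn as one configuration. The reactant has no stereocentre.

Barriers from the reactant at its lowest located minimum, in electronic energy, in the gas phase, on geometries optimised at B3LYP-D3(BJ)/def2-SVP. The barrier of this step: 50.7 kcal/mol at B3LYP-D3(BJ)/def2-SVP; 48.6 kcal/mol at ωB97M-V/def2-TZVP; the move, -2.1 kcal/mol. The 138 steps of its class computed alike show -1.5 kcal/mol in the median for that change, eight of ten between -2.7 kcal/mol and 0.0 kcal/mol: this step lies inside that span. Add the class's median to a barrier at B3LYP-D3(BJ)/def2-SVP: in eight of ten or more of these steps the sum lay within 1.5 kcal/mol of the barrier at ωB97M-V/def2-TZVP; on a next step of the class allow for as much. For this step too the sum came within the allowance: 49.2 kcal/mol, 0.6 kcal/mol from its barrier at ωB97M-V/def2-TZVP; with nothing added the two barriers lie 2.1 kcal/mol apart; this step is itself among the 138 steps counted.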